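`C[Si](C)(C)[C:5]1=[N:3][C@@H:6](C)[CH2:4]1`

A: The bonds that change are C4-C6, C4-C5, N3-C6 and C5-N3, in the step `C[Si](C)(C)[C:5]1=[N:3][C@@H:6](C)[CH2:4]1>>C[Si](C)(C)[C:5](=[CH2:4])/[N:3]=[CH:6]/C`.

B: Which of them is lost, and which only change in order?

A: C4-C6 breaks. C4-C5 rises to a double bond, N3-C6 rises to a double bond, and C5-N3 drops to a single bond.

B: Then walk me round the reactant.

A: It has a four-membered ring. The ring atoms are C5, N3, C6 and C4, in that order. C5 carries the trimethylsilyl group and stands double-bonded to N3. C6 carries a methyl group and one hydrogen, and it is a stereocentre as drawn. C4 is a methylene carbon between C5 and C6.

B: And the other side of the arrow?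

A: An open chain runs from C4 through C5 and N3 to C6. The trimethylsilyl group stays on C5 and the methyl group stays on C6. C4 is now a terminal methylene, and the arrow moves no hydrogen. The drawing fixes the arrangement about N3-C6.

B: What do we call the step?

A: As drawn, from left to right, this step is a four-electron ring opening of a 1-azetine.

B: Then the open questions. How high is the barrier? Where on the path does the transition state lie? How much of C4-C6 is left there? In how many stages do the bonds change? And how do the two ends of the path stand relative to each other?

A: Conventions go in front of the numbers: energies are given in electronic energy at B3LYP-D3(BJ)/def2-SVP in the gas phase, unless something else is named, and a barrier is counted from the minimum at the reactant end of the path. Also, by bond order is meant the Wiberg bond order in the IAO basis.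

B: Take the stages.

A: Along the path the bonds change in one stage.

B: Now go along the path. Where is the saddle point?

A: The transition state comes at 36% of the stretch of the path in which the bonds change. Judged by how far the bond changes have come, the transition state is central.

B: Look at the ring there. What has become of C4-C6 at the saddle point?

A: At 36% of the stretch of the path in which the bonds change the electronic energy at B3LYP-D3(BJ)/def2-SVP in the gas phase is 31.5 kcal/mol above the minimum at the reactant end of the path, with C4-C6 at 2.09 Å (bond order 0.59).

B: And the barrier itself, with the second level beside it?

A: The calculation gives a barrier in electronic energy above the minimum at the reactant end of the path at B3LYP-D3(BJ)/def2-SVP in the gas phase that comes to 31.5 kcal/mol. Next to it stands a barrier in electronic energy above the minimum at the reactant end of the path at ωB97M-V/def2-TZVP//B3LYP-D3(BJ)/def2-SVP in the gas phase that comes to 34.2 kcal/mol.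

B: Stay with C4-C6, the breaking bond. Where along the stretch does its change reach the midpoint?

A: C4-C6 reaches half of its change at 40% of the stretch of the path in which the bonds change.

B: Now the far edge of that stretch. What remains of C4-C6 there, and what is the energy?

A: At 100% of the stretch of the path in which the bonds change the electronic energy at B3LYP-D3(BJ)/def2-SVP in the gas phase is 4.9 kcal/mol above the minimum at the reactant end of the path, with C4-C6 at 2.62 Å (bond order 0.10). At 100% of that stretch the path is not yet at its end: the energy there lies 15.0 kcal/mol above the minimum at the product end of the path. The calculation finds a -10.1 kcal/mol reaction energy in electronic energy between the minima at the two ends of the path at B3LYP-D3(BJ)/def2-SVP in the gas phase.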